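Which bonds have to be made and broken in `CC(=O)[CH:6]=[N+:3]=[N-:9].FC(F)(F)[C:2]#[N:7]>>CC(=O)[C@H:6]1[N:3]=[N:9][N:7]=[C:2]1C(F)(F)F`, and what barrier belongs to this step and to a next step of its class? As drawn, from left to right, this step is a 1,3-dipolar cycloaddition of a diazo compound to a nitrile. Two bonds form, C6-C2 and N9-N7, and no bond breaks outright: every pair of atoms joined in the reactants stays joined in the product. C6-N3 drops to a single bond, and C2-N7 drops to a double bond. N3-N9 is drawn as a double bond on both sides of the arrow. In the diazo compound `CC(=O)[CH:6]=[N+:3]=[N-:9]`, C6 carries one hydrogen and an acetyl group and is double-bonded to N3, which is double-bonded to the terminal N9. N3 bears a formal positive charge and N9 a formal negative charge. In the nitrile `[N:7]#[C:2]C(F)(F)F`, C2 carries a trifluoromethyl group and is triple-bonded to the terminal N7. C6 and N9 are the two ends of the diazo unit, while C2 and N7 are the two ends of the triple bond, and the new bonds pair C6 with C2 and N9 with N7. In the transition state the acetyl carbonyl group is s-trans to the reacting C6-N3 double bond, and the reacting atoms form a ring of five atoms. The product `CC(=O)[C@H:6]1[N:3]=[N:9][N:7]=[C:2]1C(F)(F)F` is a neutral five-membered ring of C6, N3, N9, N7 and C2: C6 now has four single bonds, to its hydrogen, the acetyl group, N3 and C2, and is drawn as a stereocentre; C2 bears the trifluoromethyl group, and N7 links C2 to N9. Electronic energies in the gas phase, barriers from the separated molecules; both levels on geometries from B3LYP-D3(BJ)/def2-SVP. From M06-2X/def2-TZVP to ωB97M-V/def2-TZVP this step's barrier goes from 19.2 kcal/mol to 17.2 kcal/mol: by -2.0 kcal/mol. Of its class 47 steps are computed alike: for them that move has a median of -1.8 kcal/mol, and eight of ten lie between -2.9 kcal/mol and -1.0 kcal/mol: this step lies inside that span. The barrier at M06-2X/def2-TZVP with the class's median added came within 1.1 kcal/mol of the barrier at ωB97M-V/def2-TZVP in eight of ten or more of these steps: allow for as much on a next step of the class. On this step itself 19.2 kcal/mol with the median added gives 17.4 kcal/mol, 0.2 kcal/mol from the 17.2 kcal/mol at ωB97M-V/def2-TZVP: within that allowance; without the median added the miss is 2.0 kcal/mol; this step is one of the 47 steps counted.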